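`COc1ccc([C:2]#[N+:7][CH2-:4])cc1.O=C[CH:8]=[CH2:1]`

Question: which bonds change in the step below, and what do two kinds of calculation on one set of geometries say of its barrier and of a next step of its class?

In the reaction as drawn, a para-methoxyphenyl ring sits on C2, a formyl group sits on C8, and C4 and C1 each bear two hydrogens: `COc1ccc([C:2]#[N+:7][CH2-:4])cc1.O=C[CH:8]=[CH2:1]>>COc1ccc([C:2]2=[N:7][CH2:4][C@H:8](C=O)[CH2:1]2)cc1`. As drawn, from left to right, this step is a 1,3-dipolar cycloaddition of a nitrile ylide to an alkene.

The ylide, `[CH2-:4][N+:7]#[C:2]c1ccc(OC)cc1`, is a linear-drawn chain of three heavy atoms with N7 in the middle. C2 carries the aryl ring and a triple bond to N7. N7 bears the formal positive charge, and C4, a methylene end, bears the formal negative charge. The two partners are each neutral overall.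

The alkene, `[CH2:1]=[CH:8]C=O`, is a three-carbon aldehyde. Its double bond joins C8 to C1. C1 is a terminal methylene, and C8 bears one hydrogen and the formyl group, whose carbon-oxygen double bond takes no part in the change as drawn.

The ends of the ylide are C2 and C4, and the ends of the alkene are C1 and C8. Two bonds form in this step. C2-C1 forms between the aryl-bearing carbon and the terminal methylene. C4-C8 forms between the methylene end of the ylide and the formyl-bearing carbon. C1-C8 drops to a single bond.

The product, `COc1ccc([C:2]2=[N:7][CH2:4][C@H:8](C=O)[CH2:1]2)cc1`, holds a new five-membered ring of C2, N7, C4, C8 and C1, and no atom of either partner is lost. The formal charges are gone, C2 now has a double bond to N7, and C8 is a stereocentre, drawn as one configuration.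

Counted from the complex of the two partners: electronic energies, gas phase, geometries from B3LYP-D3(BJ)/def2-SVP throughout. From the separated molecules this step's barrier at B3LYP/def2-SVP reads 1.3 kcal/mol; they first bind to a complex 1.5 kcal/mol below them, and from that complex the barriers here are counted. One caution: in a basis of this size each partner borrows the other's basis functions once the two are close, which lowers the complex and the transition state by a few kcal/mol against the separated molecules (basis-set superposition). The barrier of this step: 2.8 kcal/mol at B3LYP/def2-SVP; 1.2 kcal/mol at B3LYP-D3(BJ)/def2-SVP; the move, -1.6 kcal/mol. The class's own record, 193 steps computed alike: a median move of -2.3 kcal/mol, eight of ten from -3.2 kcal/mol to -1.1 kcal/mol: this step lies inside that span. The barrier at B3LYP/def2-SVP with the class's median added came within 1.2 kcal/mol of the barrier at B3LYP-D3(BJ)/def2-SVP in eight of ten or more of these steps: allow for as much on a next step of the class. For this step the sum is 0.5 kcal/mol and the barrier at B3LYP-D3(BJ)/def2-SVP 1.2 kcal/mol: 0.7 kcal/mol apart, within the allowance; with nothing added the two barriers lie 1.6 kcal/mol apart; this step is itself among the 193 steps counted.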